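`FC(F)(F)[C:4]#[N+:5][O-:6].COC(=O)[C:2](SC)=[CH2:9]`

Five atoms make up the ring in which the bonds change: C4, N5 and O6 of one reactant, C2 and C9 of the other. The step as drawn is `FC(F)(F)[C:4]#[N+:5][O-:6].COC(=O)[C:2](SC)=[CH2:9]>>COC(=O)[C@@:2]1(SC)[O:6][N:5]=[C:4](C(F)(F)F)[CH2:9]1`. As drawn, from left to right, this step is a 1,3-dipolar cycloaddition of a nitrile oxide to an alkene.

The nitrile oxide is `FC(F)(F)[C:4]#[N+:5][O-:6]`. Its three reacting atoms form a chain from C4 through N5 to O6. C4 carries the trifluoromethyl group and is joined by a triple bond to N5, N5 bears the formal positive charge, and O6, held to N5 by a single bond, bears the formal negative charge. The alkene is `COC(=O)[C:2](SC)=[CH2:9]`. Its double bond links C9, a methylene end, to C2, and C2 carries the methylthio group and the methyl ester group.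

The product as drawn is `COC(=O)[C@:2]1(SC)[CH2:9][C:4](C(F)(F)F)=[N:5][O:6]1`. Set beside the two reactants, it shows what has to happen. C4-C9 forms and O6-C2 forms, and these two new bonds close a ring of five atoms. C9-C2 drops to a single bond. C4-N5 is a triple bond on the left of the arrow and a double bond on the right. In the drawn product C2 holds O6, C9, the methylthio group and the ester group, and the trifluoromethyl group stays on C4.

Where along the path does the transition state lie? What follows is electronic energy at B3LYP-D3(BJ)/def2-SVP in the gas phase wherever nothing else is named, with each barrier counted from the complex of the two partners. The bond orders are of Wiberg's kind, in the IAO basis. The atoms to watch are the two pairs that the new bonds join, C4 with C9 and O6 with C2. The transition state comes at 19% of the stretch of the path in which the bonds change. 19% into the stretch of the path in which the bonds change, the electronic energy at B3LYP-D3(BJ)/def2-SVP in the gas phase stands at 10.6 kcal/mol above the complex of the two partners; C4-C9 is 2.15 Å long (bond order 0.30), O6-C2 is 2.83 Å long (0.10). Judged by how far the bond changes have come, the transition state is early.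

How high is that saddle point? The calculation assigns it a barrier in electronic energy above the complex of the two partners at B3LYP-D3(BJ)/def2-SVP in the gas phase that comes to 10.6 kcal/mol. Beside it stands a barrier in electronic energy above the complex of the two partners at ωB97M-V/def2-TZVP//B3LYP-D3(BJ)/def2-SVP in the gas phase that comes to 14.7 kcal/mol.

Do the two new bonds change together or one after the other? The place to look is the progress of each bond along the stretch. At the transition state, C4-C9 is further along than O6-C2. Along the path O6-C2 lags behind C4-C9. C4-C9 reaches half of its change at 28% of the stretch of the path in which the bonds change, and O6-C2 reaches half of its change at 72% of that stretch.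

Does the path run in one stage or in two? The path runs in one stage.

What remains is a place close to the end of the stretch, where the same two pairs of atoms are to be read again. 98% into the stretch of the path in which the bonds change, the electronic energy at B3LYP-D3(BJ)/def2-SVP in the gas phase stands at 28.0 kcal/mol below the complex of the two partners; C4-C9 is 1.51 Å long (bond order 0.99), O6-C2 is 1.60 Å long (0.78). At 98% of that stretch the path is not yet at its end: the energy there lies 8.2 kcal/mol above the minimum at the product end of the path. The step carries a -36.2 kcal/mol reaction energy in electronic energy between the minima at the two ends of the path at B3LYP-D3(BJ)/def2-SVP in the gas phase. This step's reaction energy is better taken from ωB97M-V/def2-TZVP, which on the same geometries gives -47.0 kcal/mol.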